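Let us put the step on the board: `C/[N+:1]([CH2-:6])=[CH:5]\[C:2](C)=O.CC[C:8]#[C:9]C>>CC[C:8]1=[C:9](C)[C@@H:5]([C:2](C)=O)[N:1](C)[CH2:6]1`.

C5-C9 forms and C6-C8 forms, and nothing on the drawing breaks. C5 carries the acetyl group and its hydrogen, while C6 is the methylene end of `[CH2-:6]/[N+:1](C)=[CH:5]/[C:2](C)=O`. On the other partner, C8 carries the ethyl group and C9 the methyl group. C9-C8, a triple bond in `C[C:9]#[C:8]CC`, stands as the ring double bond in `CC[C:8]1=[C:9](C)[C@@H:5]([C:2](C)=O)[N:1](C)[CH2:6]1`, and the double bond C5-N1 drops to a single bond. Counting round N1, C5, C9, C8 and C6, we have a five-membered ring in the drawn product.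

As drawn, from left to right, this step is a 1,3-dipolar cycloaddition of an azomethine ylide to an alkyne.

We locate the saddle point and the minima on both sides at B3LYP-D3(BJ)/def2-SVP, and every other level is a single point on those structures. The saddle point is s-cis: the non-reacting carbonyl group on C5 has its oxygen on the same side of its bond to C5 as the double bond C5-N1. Three questions go up on the board. How high is the barrier at the geometry's own level? What does each other level give for this saddle point? And how far is each of those numbers from our starting figure?

The setting, unless another is named: electronic energy, B3LYP-D3(BJ)/def2-SVP, the gas phase, with a barrier measured from the separated molecules.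

Our starting figure for this saddle point is a 4.1 kcal/mol barrier at B3LYP-D3(BJ)/def2-SVP in the gas phase, in electronic energy, above the separated molecules. The first line beneath it carries a 12.5 kcal/mol barrier at B3LYP/6-31G(d)//B3LYP-D3(BJ)/def2-SVP in the gas phase, in electronic energy, above the separated molecules. Next on the board we write a 6.6 kcal/mol barrier at M06-2X/6-311+G(d,p)//B3LYP-D3(BJ)/def2-SVP in the gas phase, in electronic energy, above the separated molecules. Its neighbour, with the other basis set, carries an 8.3 kcal/mol barrier at M06-2X/def2-TZVP//B3LYP-D3(BJ)/def2-SVP in the gas phase, in electronic energy, above the separated molecules. The last pair opens with a 7.4 kcal/mol barrier at ωB97X-D/6-311+G(d,p)//B3LYP-D3(BJ)/def2-SVP in the gas phase, in electronic energy, above the separated molecules. Closing that pair, we write a 6.1 kcal/mol barrier at ωB97X-D/def2-SVP//B3LYP-D3(BJ)/def2-SVP in the gas phase, in electronic energy, above the separated molecules.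

Now the two ends of the step, in the same order of levels. We begin at the geometry's own level with a reaction energy of -69.0 kcal/mol at B3LYP-D3(BJ)/def2-SVP in the gas phase, in electronic energy, between the separate, relaxed molecules of the two sides. The following line reads across to a reaction energy of -61.1 kcal/mol at B3LYP/6-31G(d)//B3LYP-D3(BJ)/def2-SVP in the gas phase, in electronic energy, between the separate, relaxed molecules of the two sides. Then we write a reaction energy of -69.6 kcal/mol at M06-2X/6-311+G(d,p)//B3LYP-D3(BJ)/def2-SVP in the gas phase, in electronic energy, between the separate, relaxed molecules of the two sides. Beside it stands a reaction energy of -67.0 kcal/mol at M06-2X/def2-TZVP//B3LYP-D3(BJ)/def2-SVP in the gas phase, in electronic energy, between the separate, relaxed molecules of the two sides. The calculation then adds a reaction energy of -74.3 kcal/mol at ωB97X-D/6-311+G(d,p)//B3LYP-D3(BJ)/def2-SVP in the gas phase, in electronic energy, between the separate, relaxed molecules of the two sides. The list closes with a reaction energy of -79.0 kcal/mol at ωB97X-D/def2-SVP//B3LYP-D3(BJ)/def2-SVP in the gas phase, in electronic energy, between the separate, relaxed molecules of the two sides.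

Back to the barrier, and to our third question: how far does each entry stand from the starting figure? We take the levels in the same order. For the first entry, going from B3LYP-D3(BJ)/def2-SVP to B3LYP/6-31G(d)//B3LYP-D3(BJ)/def2-SVP, in electronic energy in the gas phase, raises the barrier, counted from the separated molecules, by 8.4 kcal/mol. In the next pair, going from B3LYP-D3(BJ)/def2-SVP to M06-2X/6-311+G(d,p)//B3LYP-D3(BJ)/def2-SVP, in electronic energy in the gas phase, raises the barrier, counted from the separated molecules, by 2.5 kcal/mol. For its partner, going from B3LYP-D3(BJ)/def2-SVP to M06-2X/def2-TZVP//B3LYP-D3(BJ)/def2-SVP, in electronic energy in the gas phase, raises the barrier, counted from the separated molecules, by 4.2 kcal/mol. In the last pair, going from B3LYP-D3(BJ)/def2-SVP to ωB97X-D/6-311+G(d,p)//B3LYP-D3(BJ)/def2-SVP, in electronic energy in the gas phase, raises the barrier, counted from the separated molecules, by 3.3 kcal/mol. And for the final entry, going from B3LYP-D3(BJ)/def2-SVP to ωB97X-D/def2-SVP//B3LYP-D3(BJ)/def2-SVP, in electronic energy in the gas phase, raises the barrier, counted from the separated molecules, by 2.0 kcal/mol.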